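Which bonds have to be made and broken in `CC(=O)OC[c:10]1cc[c:3]([O:7][CH2:4][CH:2]=[CH2:9])[cH:5][cH:8]1>>CC(=O)OC[C:10]1=[CH:8][C@@H:5]([CH2:9][CH:2]=[CH2:4])[C:3](=[O:7])C=C1`? The bond C5-C9 forms and the bond O7-C4 breaks. What do the labels say about the atoms around them? In the reactant, O7 links the ring carbon C3 to the allyl chain C4, C2, C9, and C5 is a ring carbon next to C3. C10, across the ring from C3, carries the methylene that bears the ester group. In the product, C5 holds the chain through C9, and C3 carries O7 alone.

The drawing asks for further changes of bond order. C3-O7 rises to a double bond, C4-C2 rises to a double bond and C2-C9 drops to a single bond. In the ring, C5-C3 drops to a single bond, C5-C8 drops to a single bond and C8-C10 rises to a double bond. The step drawn here, read from left to right, is a Claisen-type [3,3]-sigmatropic rearrangement of an allyl vinyl or allyl aryl ether, sulfide or amine.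

What has to be known before any energy can mean anything? The level at which the structures were found. The saddle point and the minima on both sides were optimised at B3LYP-D3(BJ)/def2-SVP. At that saddle point six of the eight labelled atoms form a ring, lying roughly as in the boat form of cyclohexane, and a bond that changes lies outside it. Every further level is a single point on those structures.

Three questions stay open. How high is the barrier at the geometry's own level? What does each further level give for this saddle point? And what does each give for the reaction energy?

Unless something else is named, barriers are counted from the reactant at its lowest located minimum and given in electronic energy, in the gas phase, at B3LYP-D3(BJ)/def2-SVP. The calculation gives a barrier of 38.2 kcal/mol at B3LYP-D3(BJ)/def2-SVP in the gas phase, in electronic energy, above the reactant at its lowest located minimum. Beside it stands a reaction energy of 10.2 kcal/mol at B3LYP-D3(BJ)/def2-SVP in the gas phase, in electronic energy, between the reactant and the product, each at its lowest located minimum.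

Can one level be taken on trust? A sceptic asks for the others, one functional after another. The next two levels share a functional and differ in basis set. The first of them returns a barrier of 45.7 kcal/mol at M06-2X/6-311+G(d,p)//B3LYP-D3(BJ)/def2-SVP in the gas phase, in electronic energy, above the reactant at its lowest located minimum. Alongside comes a reaction energy of 10.4 kcal/mol at M06-2X/6-311+G(d,p)//B3LYP-D3(BJ)/def2-SVP in the gas phase, in electronic energy, between the reactant and the product, each at its lowest located minimum. How large is the shift? With B3LYP-D3(BJ)/def2-SVP as the reference, M06-2X/6-311+G(d,p)//B3LYP-D3(BJ)/def2-SVP gives a barrier, counted from the reactant at its lowest located minimum, that is 7.5 kcal/mol higher, in electronic energy in the gas phase.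

The second, with its other basis set, brings a barrier of 47.2 kcal/mol at M06-2X/def2-TZVP//B3LYP-D3(BJ)/def2-SVP in the gas phase, in electronic energy, above the reactant at its lowest located minimum. Next to it stands a reaction energy of 12.3 kcal/mol at M06-2X/def2-TZVP//B3LYP-D3(BJ)/def2-SVP in the gas phase, in electronic energy, between the reactant and the product, each at its lowest located minimum. And the shift for this one? With B3LYP-D3(BJ)/def2-SVP as the reference, M06-2X/def2-TZVP//B3LYP-D3(BJ)/def2-SVP gives a barrier, counted from the reactant at its lowest located minimum, that is 9.0 kcal/mol higher, in electronic energy in the gas phase.

The last two levels share a second functional, again with two basis sets. The first of this pair yields a barrier of 43.9 kcal/mol at ωB97X-D/6-311+G(d,p)//B3LYP-D3(BJ)/def2-SVP in the gas phase, in electronic energy, above the reactant at its lowest located minimum. With it goes a reaction energy of 7.0 kcal/mol at ωB97X-D/6-311+G(d,p)//B3LYP-D3(BJ)/def2-SVP in the gas phase, in electronic energy, between the reactant and the product, each at its lowest located minimum. What is the shift? With B3LYP-D3(BJ)/def2-SVP as the reference, ωB97X-D/6-311+G(d,p)//B3LYP-D3(BJ)/def2-SVP gives a barrier, counted from the reactant at its lowest located minimum, that is 5.7 kcal/mol higher, in electronic energy in the gas phase.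

One level remains, and the same three things have to be asked of it. Its barrier comes out as a barrier of 47.0 kcal/mol at ωB97X-D/def2-SVP//B3LYP-D3(BJ)/def2-SVP in the gas phase, in electronic energy, above the reactant at its lowest located minimum. Its partner is a reaction energy of 9.3 kcal/mol at ωB97X-D/def2-SVP//B3LYP-D3(BJ)/def2-SVP in the gas phase, in electronic energy, between the reactant and the product, each at its lowest located minimum. And the final shift? With B3LYP-D3(BJ)/def2-SVP as the reference, ωB97X-D/def2-SVP//B3LYP-D3(BJ)/def2-SVP gives a barrier, counted from the reactant at its lowest located minimum, that is 8.8 kcal/mol higher, in electronic energy in the gas phase.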